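Take nothing on trust: begin with the drawings and read them atom by atom. The first reaction is `N#C[C@H]([NH2:5])[CH:2]1C[CH2:6]1>>N#C[C@@H]1[NH2+:5][C-:2]1C[CH3:6]`. Four of its atoms are named here. C2 is a carbon of the cyclopropane ring, the one joined to the carbon outside the ring. H2 is the single hydrogen on C2. C6 is a methylene carbon of the same three-membered ring, bonded directly to C2. N5 is the nitrogen of the amino group. It stands on the stereocentre, the carbon outside the ring that also bears the cyano group and one hydrogen. N5 and C2 are both neighbours of this stereocentre, and at the start they are unbonded to each other.

The second reaction is `N#[C:11][CH2:1]/[C:12](N)=[N:10]/O>>N#[C:11][N:10](O)[C:12](N)=[CH2:1]`. It too has four named atoms. C11 is the carbon of a cyano group. C1 is the methylene carbon that holds this cyano group. C12 is the next carbon along, the centre of the amidoxime group: it bears an amino group and is double-bonded to N10. N10 is the oxime nitrogen and carries a hydroxyl group.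

Now the changes, read bond by bond and checked against the right side of each arrow. In the first reaction two bonds break and two form. C2-C6 breaks, which opens the cyclopropane ring. C2-H2 breaks and C6-H2 forms: the hydrogen leaves one end of the opened ring bond and arrives at the other. N5-C2 forms, and a new three-membered ring closes, made of N5, C2 and the stereocentre. At the end there is an aziridine ring in place of the cyclopropane. C2 bears an ethyl group whose methyl end is C6 with the former H2 on it. N5 keeps both its hydrogens, has four bonds and carries a formal positive charge. C2 has three bonds, no hydrogen and a formal negative charge. The cyano group stays where it was.

In the second reaction one bond breaks and one forms. C1-C11 breaks and N10-C11 forms: the cyano group as a whole leaves the methylene carbon and lands on the oxime nitrogen. C1-C12 rises to a double bond, and C12-N10 drops to a single bond. At the end C1 is the terminal methylene of a carbon-carbon double bond and C12 still bears its amino group. N10 carries three substituents: the hydroxyl group, C12 and the cyano carbon C11. Neither side of the arrow shows a formal charge. At the saddle point the reacting atoms C11, C1, C12 and N10 form a ring of four.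

Where are the two alike, on the evidence of the drawings alone? Each molecule has one cyano group and one amino group, each rearranges within itself, and in each a nitrogen takes on a bond to carbon while a carbon-carbon bond is given up. Where do they part? The first reaction trades one ring for another, and the second has no ring on either side. The first ends with two formal charges, the second with none. The second contains oxygen and moves its cyano group. And a hydrogen changes its partner in the first. Sorted by what goes in, what comes out and whether hydrogen takes part, one or more of the bonds that form or break in the first reaction end at a hydrogen atom, in the second reaction none does; both start from one molecule and end as one.

All barriers here stand at ωB97M-V/def2-TZVP on geometries from B3LYP-D3(BJ)/def2-SVP in the gas phase; each barrier is counted from the minimum at the reactant end of the path. Zero-point and thermal terms come from a frequency calculation at B3LYP-D3(BJ)/def2-SVP, at 298.15 K. The first reaction's barrier in kcal/mol: electronic energy 69.7; with zero-point energy 66.5; enthalpy 66.6; free energy (harmonic, 1 atm) 66.5; free energy (low modes after Grimme, 1 M) 66.5. The second reaction's barrier in kcal/mol: electronic energy 68.9; with zero-point energy 66.9; enthalpy 66.7; free energy (harmonic, 1 atm) 67.5; free energy (low modes after Grimme, 1 M) 67.2.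

Each drawing has one molecule to the left of its arrow and one to the right. From 1 atm to 1 M neither free-energy barrier moves: in each reaction one species becomes one saddle point. The low modes' treatment after Grimme moves the first reaction's barrier by 0.0 and the second's by -0.3 kcal/mol in the last step, apart from the standard state.

For the hydrogen-carrying cyclopropane opening and the carbon-carrying cyano shift, adding zero-point energy moves the first reaction's barrier by -3.2 and the second reaction's by -2.0 kcal/mol: the first reaction's step is the lower by 1.2 kcal/mol. Counted off the drawings, the aminonitrile has eight bonds to hydrogen and the amidoxime five; the first reaction has eight modes above 2,500 cm-1 in the reactant and seven at the saddle point; the second has five and five; in both the first count equals the number of bonds to hydrogen atoms. C2-H2 breaks and C6-H2 forms in the cyclopropane opening, and the stretches of bonds to hydrogen can be taken apart from the rest: the modes above 2,500 cm-1 move the first reaction's barrier by -4.9 and the second's by +0.2 kcal/mol: the first reaction's part is the lower by 5.1 kcal/mol; all other modes together move the first's by +1.7 and the second's by -2.2 kcal/mol. As in 79 of 100 pairs of this kind, the reaction with a hydrogen among the atoms whose bonds form or break has the lower zero-point step. The modes above 2,500 cm-1 are the stretches of the bonds to hydrogen; in the first reaction the hydrogen whose bond breaks has no such stretch at the saddle point, and that stretch's zero-point energy comes off the barrier.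

H2 travels from the carbon C2 to the carbon C6 inside one molecule, and the calculation has many relatives with the same kind of move to set beside it: the first reaction's zero-point step, -3.2 kcal/mol, lies between the first and the last tenth of the 830 reactions from one molecule, where a hydrogen goes from carbon to carbon: median -3.7, first and last tenth -5.2 and -2.7 kcal/mol. Around the ring of four atoms C11, C1, C12 and N10 at the saddle point of the cyano shift, the comparison group is a different one: -2.0 kcal/mol is the second reaction's zero-point step; the 2,894 reactions from one molecule with no hydrogen among the atoms whose bonds form or break, whose changing bonds close a ring of four, have a median of -1.9, with the first tenth at -3.3 and the last at -0.8 kcal/mol: it lies between the two tenths. With the cyclopropane opening set beside the cyano shift, in electronic energy and in free energy (low modes after Grimme, 1 M) alike the two barriers lie within 1.0 kcal/mol of each other.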